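`C/[N+:7]([CH2-:2])=[CH:1]/c1ccccc1.FC(F)[C:8]#[CH:5]`

Take the ring of five atoms in which the bonds change: C1, N7, C2, C5 and C8. They come from two molecules, and here is the reaction as drawn: `C/[N+:7]([CH2-:2])=[CH:1]/c1ccccc1.FC(F)[C:8]#[CH:5]>>C[N:7]1[CH2:2][CH:5]=[C:8](C(F)F)[C@@H:1]1c1ccccc1`. As drawn, from left to right, this step is a 1,3-dipolar cycloaddition of an azomethine ylide to an alkyne.

Read the left-hand species with me. N7 carries a methyl group and a formal positive charge, and it has two further carbon neighbours. C2 is a methylene end with a formal negative charge, joined to N7 by a single bond. C1 bears one hydrogen and a phenyl group, and it is joined to N7 by a double bond. Now the second species. C5 is the terminal alkyne carbon and bears a hydrogen, C8 bears the difluoromethyl group, and a triple bond links the two.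

Now look across the arrow. Two bonds form. C1-C8 is a new bond between the phenyl-bearing carbon and the carbon with the difluoromethyl group, and C2-C5 is a new bond between the methylene end and the hydrogen-bearing alkyne carbon. C1-N7 drops to a single bond. C8-C5 is drawn as a double bond on the product side. The drawn product has a five-membered ring holding one nitrogen and one carbon-carbon double bond.

That much you can read off the drawing, and the rest is for the calculation to tell us. From here on, energies are given in electronic energy at B3LYP-D3(BJ)/def2-SVP in the gas phase and a barrier is counted from the complex of the two partners, unless something else is named. As for bonds, by bond order is meant the Wiberg bond order in the IAO basis, by charge the IAO charge.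

Walk with me along the path from the reactant end to the product end. The path runs in one stage. Where does the transition state lie? The transition state comes at 22% of the stretch of the path in which the bonds change. How far have the two forming bonds come at that saddle point? The two forming bonds have made 17% of their change in bond order at the transition state, on average: by that measure (under 40% early, over 60% late) it is early; where it lies on the way, in per cent of the stretch, is another measure. And how high is the climb? The calculation gives a barrier of 3.2 kcal/mol at B3LYP-D3(BJ)/def2-SVP in the gas phase, in electronic energy, above the complex of the two partners. Beside it stands a barrier of 3.7 kcal/mol at ωB97M-V/def2-TZVP//B3LYP-D3(BJ)/def2-SVP in the gas phase, in electronic energy, above the complex of the two partners.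

Now put your finger on the pairs C1-C8 and C2-C5: The point at 25% of the stretch of the path in which the bonds change has an electronic energy at B3LYP-D3(BJ)/def2-SVP in the gas phase of 3.1 kcal/mol above the complex of the two partners, with 2.57 Å for C1-C8 (bond order 0.17), 2.37 Å for C2-C5 (0.27).

Recall that C8 carries the difluoromethyl group and C1 the phenyl group. Stay with the same four carbons, C1, C8, C2 and C5, and go on along the path: the point at 99% of that stretch has an energy of -59.0 kcal/mol, with 1.62 Å for C1-C8 (bond order 0.91), 1.54 Å for C2-C5 (0.99).

Mind you, at 99% of that stretch the path is not yet at its end: the energy there lies 20.2 kcal/mol above the minimum at the product end of the path. The step has a -79.2 kcal/mol reaction energy at B3LYP-D3(BJ)/def2-SVP in the gas phase, in electronic energy, between the minima at the two ends of the path.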